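Two bonds concern you in `C=C/[C:9](C1CCC1)=[CH:8]\[CH:6]=[CH:5]/[CH3:2]>>C=C[C@H:9](C1CCC1)/[CH:8]=[CH:6]\[CH:5]=[CH2:2]`: H2-C9 forms and H2-C2 breaks. What else changes in the drawing? Read along the chain: C5-C6 drops to a single bond and C8-C9 drops to a single bond, while C2-C5 rises to a double bond and C6-C8 rises to a double bond. On the left, C2 is a methyl carbon at the end of the chain. On the right, it is a methylene end, and C9 carries the former H2, the vinyl group, the cyclobutyl ring and C8.

As drawn, from left to right, this step is a [1,5]-sigmatropic hydrogen shift.

Where were the structures found? The saddle point and the minima on both sides were optimised at B3LYP-D3(BJ)/def2-SVP in the gas phase, and every other level you meet here is a single point on those geometries. Two questions are open. How high is the barrier at each level? And how far apart do the numbers lie?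

Before any number, fix the convention: unless something else is named, an energy here is an electronic energy at B3LYP-D3(BJ)/def2-SVP in the gas phase and a barrier is counted from the reactant at its lowest located minimum. For the geometry's own level, the calculation gives a barrier that comes to 41.7 kcal/mol above the reactant at its lowest located minimum, in electronic energy at B3LYP-D3(BJ)/def2-SVP in the gas phase.

Now keep the geometries and change the level, one name after another. The first single point brings a barrier that comes to 40.8 kcal/mol above the reactant at its lowest located minimum, in electronic energy at PBE0-D3(BJ)/def2-TZVP//B3LYP-D3(BJ)/def2-SVP in the gas phase. Next in line you find a barrier that comes to 43.3 kcal/mol above the reactant at its lowest located minimum, in electronic energy at ωB97M-V/def2-TZVP//B3LYP-D3(BJ)/def2-SVP in the gas phase. Then come three levels that share one functional and use three basis sets. With the first basis set you have a barrier that comes to 42.2 kcal/mol above the reactant at its lowest located minimum, in electronic energy at ωB97X-D/def2-SVP//B3LYP-D3(BJ)/def2-SVP in the gas phase. The second brings a barrier that comes to 43.6 kcal/mol above the reactant at its lowest located minimum, in electronic energy at ωB97X-D/def2-TZVP//B3LYP-D3(BJ)/def2-SVP in the gas phase. The third gives a barrier that comes to 42.8 kcal/mol above the reactant at its lowest located minimum, in electronic energy at ωB97X-D/6-311+G(d,p)//B3LYP-D3(BJ)/def2-SVP in the gas phase.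

Now look at the two ends of the path. What lies between the reactant and the product? For the geometry's own level, you have a reaction energy that comes to 8.5 kcal/mol between the reactant and the product, each at its lowest located minimum, in electronic energy at B3LYP-D3(BJ)/def2-SVP in the gas phase. The first single point brings a reaction energy that comes to 8.2 kcal/mol between the reactant and the product, each at its lowest located minimum, in electronic energy at PBE0-D3(BJ)/def2-TZVP//B3LYP-D3(BJ)/def2-SVP in the gas phase. Next in line stands a reaction energy that comes to 5.3 kcal/mol between the reactant and the product, each at its lowest located minimum, in electronic energy at ωB97M-V/def2-TZVP//B3LYP-D3(BJ)/def2-SVP in the gas phase. Across the three basis sets, you begin with a reaction energy that comes to 6.5 kcal/mol between the reactant and the product, each at its lowest located minimum, in electronic energy at ωB97X-D/def2-SVP//B3LYP-D3(BJ)/def2-SVP in the gas phase. The second brings a reaction energy that comes to 5.8 kcal/mol between the reactant and the product, each at its lowest located minimum, in electronic energy at ωB97X-D/def2-TZVP//B3LYP-D3(BJ)/def2-SVP in the gas phase. The third gives a reaction energy that comes to 5.4 kcal/mol between the reactant and the product, each at its lowest located minimum, in electronic energy at ωB97X-D/6-311+G(d,p)//B3LYP-D3(BJ)/def2-SVP in the gas phase.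

Back to the barrier, then, and to the second question. Set each level against the geometry's own, in the order you have just walked through. For the first single point, going from B3LYP-D3(BJ)/def2-SVP to PBE0-D3(BJ)/def2-TZVP//B3LYP-D3(BJ)/def2-SVP, in electronic energy in the gas phase, moves the barrier, counted from the reactant at its lowest located minimum, by 0.9 kcal/mol: the two values count as about the same. Next in line, going from B3LYP-D3(BJ)/def2-SVP to ωB97M-V/def2-TZVP//B3LYP-D3(BJ)/def2-SVP, in electronic energy in the gas phase, raises the barrier, counted from the reactant at its lowest located minimum, by 1.6 kcal/mol. With the first of the three basis sets, going from B3LYP-D3(BJ)/def2-SVP to ωB97X-D/def2-SVP//B3LYP-D3(BJ)/def2-SVP, in electronic energy in the gas phase, moves the barrier, counted from the reactant at its lowest located minimum, by 0.5 kcal/mol: the two values count as about the same. With the second, going from B3LYP-D3(BJ)/def2-SVP to ωB97X-D/def2-TZVP//B3LYP-D3(BJ)/def2-SVP, in electronic energy in the gas phase, raises the barrier, counted from the reactant at its lowest located minimum, by 1.9 kcal/mol. And with the third, going from B3LYP-D3(BJ)/def2-SVP to ωB97X-D/6-311+G(d,p)//B3LYP-D3(BJ)/def2-SVP, in electronic energy in the gas phase, raises the barrier, counted from the reactant at its lowest located minimum, by 1.1 kcal/mol.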